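Question: how high is the barrier of the allyl transfer `CO[B:8](OC)[CH2:1][CH:4]=[CH2:5].CC[CH:9]=[O:6]>>CC[C@@H:9]([CH2:5][CH:4]=[CH2:1])[O:6][B:8](OC)OC`, and what does its transition state look like when a forecast made from the structures alone is set against the calculation?

The forecaster could see the two molecules, the product, and the list of bonds that change. It could see no energy, no length and no bond order. The drawn structures say this. Partner A is `[CH2:5]=[CH:4][CH2:1][B:8](OC)OC`, which bears C1, C4, C5 and B8, and partner B is `CC[CH:9]=[O:6]`, which bears O6 and C9. C5-C9 forms and B8-O6 forms, while C1-B8 breaks. C4-C1 rises to a double bond, C5-C4 drops to a single bond, and O6-C9 drops to a single bond. The six reacting atoms can close a ring, and the product has the allyl group on C9 and the boron on O6.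

From this the forecaster reasoned toward four guesses. It reasoned that the two methoxy groups on boron feed lone-pair density into the empty boron orbital, and that this should blunt the acidity of boron and push the barrier up. The forecaster judged the aldehyde to be a plain unbranched one, so it expected no further penalty from that side. The barrier was therefore expected to be that of an easy but bimolecular process. On the geometry, the forecaster argued that the oxygen lone pair would reach boron soon. B8-O6 should then already be a dative bond close to a normal single bond in length. The forecaster thought that boron would keep hold of the allyl carbon until the new carbon-carbon bond had developed, so that C1-B8 should be stretched only somewhat beyond its normal length. The forecaster concluded that the transition state would be central.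

Now the calculation, geometry to begin with. The reacting atoms form a ring of six atoms in a chair shape, and the saddle point carries a single imaginary frequency of 246i cm-1. The optimised structure has a B8-O6 distance of 1.59 Å at the transition state, against a B8-O6 distance of 1.37 Å at the product end of the path. The blind forecast of 1.64 Å for B8-O6 at the transition state came out 0.05 Å too long, which counts as a hit. The bond from boron to the allyl carbon starts with a C1-B8 distance of 1.59 Å at the reactant end of the path and shows a C1-B8 distance of 1.71 Å at the transition state. For this length, the forecast of 1.73 Å for C1-B8 came out 0.02 Å too long, which counts as a hit. The third bond of the ring shows a C5-C9 distance of 2.31 Å, and of the stretching of the three forming and breaking bonds in the imaginary mode, C5-C9 makes up 82%.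

Next comes the energy. As a convention, what follows is enthalpy at ωB97X-D/def2-TZVP on geometries from B3LYP-D3(BJ)/def2-SVP in the gas phase wherever nothing else is named, with each barrier counted from the separated molecules. The climb comes out as a 9.1 kcal/mol barrier in enthalpy above the separated molecules at ωB97X-D/def2-TZVP//B3LYP-D3(BJ)/def2-SVP in the gas phase. On this number, the blind forecast of 16.0 kcal/mol for the barrier in enthalpy above the separated molecules at ωB97X-D/def2-TZVP//B3LYP-D3(BJ)/def2-SVP in the gas phase came out 6.9 kcal/mol too high. The step ends with a reaction energy in enthalpy between the separate, relaxed molecules of the two sides at ωB97X-D/def2-TZVP//B3LYP-D3(BJ)/def2-SVP in the gas phase that comes to -38.3 kcal/mol.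

What remains is how far the bonds have come at the saddle point. For the terms used, the charges are IAO charges and the bond orders are of Wiberg's kind, in the IAO basis, at B3LYP-D3(BJ)/def2-SVP. Bond by bond, B8-O6 has made 56% of its change in bond order at the transition state, C5-C9 has made 28% of its change in bond order, and C1-B8 has made 24% of its change in bond order. Over all three, the three forming and breaking bonds have made 36% of their change in bond order on average. As to the place of the saddle point on the path, the blind forecast that the transition state would be central does not hold: the transition state is early.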